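`FC(F)(F)O[C:4](=[CH2:6])[CH2:3][O:8][C:7]#[N:9]`

A: The ring to look at has six atoms at the saddle point: N9, C7, O8, C3, C4 and C6. The reaction as drawn is `FC(F)(F)O[C:4](=[CH2:6])[CH2:3][O:8][C:7]#[N:9]>>FC(F)(F)O[C:4]([CH2:6][N:9]=[C:7]=[O:8])=[CH2:3]`.

B: Read it off the structures for me. What has to change between the two ends?

A: N9-C6 forms and O8-C3 breaks. C7-O8 rises to a double bond, C3-C4 rises to a double bond, and C4-C6 drops to a single bond. The cyano group's triple bond, N9-C7, is drawn double in the product. The trifluoromethyl group stays on its oxygen, and that oxygen stays on C4.

B: What class of step is that?

A: As drawn, from left to right, this step is a [3,3]-sigmatropic rearrangement of an allylic cyanate or thiocyanate to an isocyanate or isothiocyanate.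

B: Where do the structures for the energies come from?

A: The saddle point and the minima on both sides were optimised at B3LYP-D3(BJ)/def2-SVP, the geometry's own level. Every other level here is a single point on those structures.

B: Then two questions are open. How high is the barrier at the geometry's own level, and what does each other level give on those same structures?

A: Take the geometry's own level to begin with. Unless something else is named, an energy here is an electronic energy at B3LYP-D3(BJ)/def2-SVP in the gas phase, and a barrier is counted from the minimum at the reactant end of the path. The calculation gives a barrier of 18.2 kcal/mol in electronic energy above the minimum at the reactant end of the path at B3LYP-D3(BJ)/def2-SVP in the gas phase. For the step as a whole there is a reaction energy in electronic energy between the minima at the two ends of the path at B3LYP-D3(BJ)/def2-SVP in the gas phase that comes to -32.3 kcal/mol.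

B: Keep the basis set and take the dispersion term away. What stands at B3LYP/def2-SVP?

A: The step then has a barrier of 20.0 kcal/mol in electronic energy above the minimum at the reactant end of the path at B3LYP/def2-SVP//B3LYP-D3(BJ)/def2-SVP in the gas phase. Beside it stands a reaction energy in electronic energy between the minima at the two ends of the path at B3LYP/def2-SVP//B3LYP-D3(BJ)/def2-SVP in the gas phase that comes to -31.7 kcal/mol. At B3LYP-D3(BJ)/def2-SVP, in electronic energy, the D3(BJ) dispersion term lowers the barrier, counted from the minimum at the reactant end of the path, by 1.8 kcal/mol.

B: Now another functional on that same basis set. What comes out at ωB97X-D/def2-SVP?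

A: Single points there yield a barrier of 24.8 kcal/mol in electronic energy above the minimum at the reactant end of the path at ωB97X-D/def2-SVP//B3LYP-D3(BJ)/def2-SVP in the gas phase. For the two ends the calculation has a reaction energy in electronic energy between the minima at the two ends of the path at ωB97X-D/def2-SVP//B3LYP-D3(BJ)/def2-SVP in the gas phase that comes to -32.9 kcal/mol. In electronic energy in the gas phase, the change from B3LYP-D3(BJ)/def2-SVP to ωB97X-D/def2-SVP//B3LYP-D3(BJ)/def2-SVP raises the barrier, counted from the minimum at the reactant end of the path, by 6.6 kcal/mol.

B: And with another functional and another basis set, what does ωB97M-V/def2-TZVP give for this saddle point?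

A: This step comes out with a barrier of 22.4 kcal/mol in electronic energy above the minimum at the reactant end of the path at ωB97M-V/def2-TZVP//B3LYP-D3(BJ)/def2-SVP in the gas phase. Next to it stands a reaction energy in electronic energy between the minima at the two ends of the path at ωB97M-V/def2-TZVP//B3LYP-D3(BJ)/def2-SVP in the gas phase that comes to -27.6 kcal/mol. In electronic energy in the gas phase, the change from B3LYP-D3(BJ)/def2-SVP to ωB97M-V/def2-TZVP//B3LYP-D3(BJ)/def2-SVP raises the barrier, counted from the minimum at the reactant end of the path, by 4.2 kcal/mol.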